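Notes on this one, starting with what sits where. In `Brc1ccc([C:1]([CH:6]=[C:9]=[O:10])=[O:2])cc1` the carbonyl carbon C1 carries a bromophenyl group and a double bond to O2. Its other neighbour is C6, a carbon with one hydrogen. C6 is double-bonded to C9, and C9 is double-bonded to O10, which makes C6, C9 and O10 the ketene end of the molecule. In `CO[C:8]#[CH:3]` the triple bond runs between C8 and C3: C8 carries a methoxy group through its oxygen, and C3 carries one hydrogen.

The whole step as drawn: `Brc1ccc([C:1]([CH:6]=[C:9]=[O:10])=[O:2])cc1.CO[C:8]#[CH:3]>>CO[c:8]1[o:2][c:1](-c2ccc(Br)cc2)[cH:6][c:9](=[O:10])[cH:3]1`. As drawn, from left to right, this step is a [4+2] cycloaddition of an alpha-oxoketene with an alkyne to a 4H-pyran-4-one.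

In the oxoketene the atoms that make new bonds are O2 at one end and C9 at the other, with C1 and C6 between them, a chain of four atoms. The alkyne brings two atoms, C8 and C3. The labels give the pairing: O2 joins C8, the carbon with the methoxy group, and C9 joins C3, the carbon with the hydrogen. O2-C8 forms and C9-C3 forms. No bond breaks as drawn. Along the chain, O2-C1 drops to a single bond, C1-C6 rises to a double bond, and C6-C9 drops to a single bond. C8-C3 drops from a triple to a double bond.

The product has a new six-membered ring of O2, C8, C3, C9, C6 and C1, with O2 as its one ring oxygen. C8 now bears the methoxy group, C1 the bromophenyl group, C9 the carbonyl oxygen O10, and C3 and C6 one hydrogen each.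

Counted from the separated molecules: electronic energies, gas phase, geometries from B3LYP-D3(BJ)/def2-SVP throughout. Between M06-2X/def2-TZVP and ωB97M-V/def2-TZVP this step's barrier moves by -0.3 kcal/mol: from 9.7 kcal/mol to 9.4 kcal/mol. Over 127 steps of the class, computed alike, that change has a median of -1.0 kcal/mol; its middle eight tenths run from -1.6 kcal/mol to -0.3 kcal/mol: this step lies at the upper edge of that span. What to allow for on a next step of this class computed alike: 0.7 kcal/mol around the barrier at M06-2X/def2-TZVP with the class's median added, as in eight of ten or more of these steps. This step's own sum, 8.7 kcal/mol, misses its barrier at ωB97M-V/def2-TZVP by 0.7 kcal/mol: within the allowance; without the median added the miss is 0.3 kcal/mol; this step is one of the 127 steps counted.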